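Start with what sits where. In `CO[C:5]([CH:2]=[CH2:9])=[CH2:4]` the methoxy group is on C5, and C5 also carries the vinyl group C2-C9 and the methylene end C4. In `O=C[C:6](F)=[CH2:7]` C6 bears both the fluorine and the formyl group, and C7 is a plain methylene end.

The whole step as drawn: `CO[C:5]([CH:2]=[CH2:9])=[CH2:4].O=C[C:6](F)=[CH2:7]>>CO[C:5]1=[CH:2][CH2:9][C@@:6](F)(C=O)[CH2:7][CH2:4]1`

The step drawn here, read from left to right, is a Diels-Alder reaction.

Reading the two sides against each other, C9-C6 and C4-C7 are the two new bonds, and a six-membered ring closes through C5, C2, C9, C6, C7 and C4. C2-C5 rises to a double bond. C9-C2, C5-C4 and C6-C7 each drop to a single bond. The saddle point is exo, with formyl as the reference group, and s-cis at the carbonyl group on C6; the reacting atoms form a ring of six atoms there.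

The saddle point and the minima on both sides were optimised at B3LYP-D3(BJ)/def2-SVP in gas phase, and every other level here is a single point on those geometries. Two questions for these notes: how high is the barrier at each level, and how far apart do the levels put it?

The level is B3LYP-D3(BJ)/def2-SVP in the gas phase, the energies are given in electronic energy and a barrier is counted from the separated molecules, unless something else is named. On the optimised structures, the calculation gives a 10.0 kcal/mol barrier at B3LYP-D3(BJ)/def2-SVP in the gas phase, in electronic energy, above the separated molecules. One single point on them gives an 18.4 kcal/mol barrier at B3LYP/def2-SVP//B3LYP-D3(BJ)/def2-SVP in the gas phase, in electronic energy, above the separated molecules. Next comes a 13.3 kcal/mol barrier at B3LYP-D3(BJ)/def2-TZVP//B3LYP-D3(BJ)/def2-SVP in the gas phase, in electronic energy, above the separated molecules. The remaining single point brings a 14.5 kcal/mol barrier at M06-2X/6-31G(d)//B3LYP-D3(BJ)/def2-SVP in the gas phase, in electronic energy, above the separated molecules.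

What about the reaction energy, from the separate molecules to the ring product `COC1=CC[C@@](F)(C=O)CC1`? The optimisation level has a -47.9 kcal/mol reaction energy at B3LYP-D3(BJ)/def2-SVP in the gas phase, in electronic energy, between the separate, relaxed molecules of the two sides. In the same order as the barriers, the single points begin with a -41.1 kcal/mol reaction energy at B3LYP/def2-SVP//B3LYP-D3(BJ)/def2-SVP in the gas phase, in electronic energy, between the separate, relaxed molecules of the two sides. Then comes a -41.1 kcal/mol reaction energy at B3LYP-D3(BJ)/def2-TZVP//B3LYP-D3(BJ)/def2-SVP in the gas phase, in electronic energy, between the separate, relaxed molecules of the two sides. The list closes with a -53.9 kcal/mol reaction energy at M06-2X/6-31G(d)//B3LYP-D3(BJ)/def2-SVP in the gas phase, in electronic energy, between the separate, relaxed molecules of the two sides.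

Now the second question, level by level, in that same order. To begin, set against B3LYP-D3(BJ)/def2-SVP, B3LYP/def2-SVP//B3LYP-D3(BJ)/def2-SVP raises the barrier, counted from the separated molecules, by 8.4 kcal/mol; both barriers are in electronic energy in the gas phase. Next in line, set against B3LYP-D3(BJ)/def2-SVP, B3LYP-D3(BJ)/def2-TZVP//B3LYP-D3(BJ)/def2-SVP raises the barrier, counted from the separated molecules, by 3.3 kcal/mol; both barriers are in electronic energy in the gas phase. And for the remaining level, set against B3LYP-D3(BJ)/def2-SVP, M06-2X/6-31G(d)//B3LYP-D3(BJ)/def2-SVP raises the barrier, counted from the separated molecules, by 4.5 kcal/mol; both barriers are in electronic energy in the gas phase. Outside that comparison, ωB97M-V/def2-TZVP, which benchmarks usually find more accurate, gives this step a barrier of 18.8 kcal/mol and a reaction energy of -49.9 kcal/mol on the same geometries.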